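Take the reaction as drawn: `COC(=O)[C:4]#[N+:5][N-:7]C.c1coc([C:2]#[N:9])n1>>COC(=O)[c:4]1[n:5][n:7](C)[c:2](-c2ncco2)[n:9]1`. Begin with what sits on the reacting atoms. What does C4 carry? It carries a methyl ester group, joined to C4 through the carbonyl carbon of that group. C4 is one end of the chain C4, N5, N7 in `COC(=O)[C:4]#[N+:5][N-:7]C`. What stands at the other end? N7 carries a methyl group, and it also bears the formal negative charge as drawn. N5, in the middle, carries no group of its own and bears the formal positive charge.

Now turn to the partner, `c1coc([C:2]#[N:9])n1`. Its cyano group consists of C2 and N9. N9 stands at the end and carries nothing. C2 is bonded to a carbon of an oxazole ring. That ring carbon has the ring oxygen and the ring nitrogen as its two ring neighbours. The oxazole ring as drawn has five atoms: three carbons, one oxygen and one nitrogen.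

The step drawn here, read from left to right, is a 1,3-dipolar cycloaddition of a nitrile imine to a nitrile.

What has to happen between the two sides? Read them against each other, atom by atom. In `COC(=O)[c:4]1[n:9][c:2](-c2ncco2)[n:7](C)[n:5]1`, C4 is bonded to N9, so C4-N9 is a new bond. N7 is bonded to C2, so N7-C2 is a new bond as well. Those are the two bonds that form, and no bond breaks. C4-N5 is drawn as a triple bond on the left, and so is N9-C2. On the right, both stand in the new ring, which runs C4, N5, N7, C2, N9 and back to C4.

And the groups? The methyl ester group stays on C4, the methyl group stays on N7, and the oxazole ring stays on C2. N5 and N9 carry no group on the right either. Every atom of both partners ends up in the one product.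

A path leads from the saddle point down to both ends. How much of their change have C4-N9 and N7-C2 made at that saddle point?

How far a bond has come means the share that it has made of its change in Wiberg bond order between the path's two ends; energies are electronic, at B3LYP-D3(BJ)/def2-SVP, in the gas phase, counted from the complex of the two partners. The barrier comes to 9.2 kcal/mol, the reaction energy to -82.7 kcal/mol. The saddle point has C4-N9 at 2.25 Å (bond order 0.21) and N7-C2 at 2.25 Å (bond order 0.20). The 47 steps of its class, computed alike, have a median of 17% for how far the two forming bonds have come at the saddle point, and eight of ten lie between 15% and 18%; here it is 16% on the mean: this step lies at the lower edge of that span, within a point of its end. Cut in two at their median reaction energy, -78.0 kcal/mol, these steps stand so: the more downhill half has its saddle points at a median of 17%, the other half at 17%: within a point of each other: in this class the two halves do not part; this step is of the more downhill half. Its class beside two others computed alike, in the order of their median reaction energies; each gives that median and the median of how far the bonds have come at the saddle points: this step's own class, 47 steps: -78.0 kcal/mol, 17%; 251 steps of the kind a [2+2] cycloaddition of two ketenes to a 4-alkylidene beta-lactone (the diketene type): -30.7 kcal/mol, 33%; 624 steps of the kind a [1,5]-sigmatropic hydrogen shift: -1.7 kcal/mol, 49%. In this step's class the bonds have come within 2 points of the class's median in eight of ten or more of the steps: so much to allow for on a next step of the class.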